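The forecaster thought at once of an alkyl shift between two neighbouring atoms. In `C/[N:2]=[N:4]/[O:9][CH:6](C)C` the isopropyl carbon C6 hangs on the oxygen O9, and O9 is bonded to the nitrogen N4. In `C/[N:2]=[N+:4](/[O-:9])[CH:6](C)C` the same carbon hangs on N4, which now carries a formal positive charge, while O9 carries a formal negative one. C6-O9 breaks and C6-N4 forms, and both bonds end at the one carbon that moves.

What would somebody who sees only these drawings make of the saddle point? The forecaster pictured C6 bridging N4 and O9 in a three-membered arrangement. It reasoned that C6 could take on positive charge while its bond to oxygen stretches, helped by its two methyl groups. The oxygen fragment was thought to take up the matching negative charge with the help of the neighbouring azo unit. The forecaster argued that this ion-pair character should ease the shift, but that the cost would stay high with no solvent around the separated charges. The forecaster concluded with a figure for the barrier on that reasoning. It thought the product should be the more stable side, and it inferred that the saddle point should not come late. The migrating carbon was expected to sit roughly midway, with the distance to oxygen guessed as the shorter of the two. The forecaster judged the transition state to be central.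

What has to be known before any of this can be weighed? To begin with, whether the stationary point is a saddle point of this motion at all. The optimised structure has a single imaginary frequency of 725i cm-1, and the path has a single stage. Which stretch does that mode carry? In the calculation, of the stretching of the two forming and breaking bonds in the imaginary mode, C6-O9 makes up 65%, and of the stretching of the two forming and breaking bonds in the imaginary mode, C6-N4 makes up 35%.

Next comes the place of the carbon between its two partners. The nitrogen side is taken up here. The product has C6-N4 measuring 1.54 Å at the product end of the path, which is the distance the new bond is heading for. At the saddle point the calculation finds C6-N4 measuring 2.06 Å at the transition state. The forecast of 2.10 Å for C6-N4 is 0.04 Å longer than the calculated value and counts as a hit.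

Then the oxygen side. The starting ether has C6-O9 measuring 1.44 Å at the reactant end of the path. The computed saddle point has C6-O9 measuring 2.13 Å at the transition state. For this distance, the forecast of 1.95 Å for C6-O9 is 0.18 Å shorter than the calculated value.

Distances alone do not tell how much bonding is left, and a second measure is needed. A word on that measure: bond orders are Wiberg bond orders in the IAO basis and charges are IAO charges, at B3LYP-D3(BJ)/def2-SVP. The two bonds to the moving carbon come out with a C6-N4 bond order of 0.31 at the transition state and a C6-O9 bond order of 0.27. How far along is each? By this count C6-N4 has made 35% of its change in bond order, whereas C6-O9 has made 75% of its change in bond order. Beside them, C6-O9 is further along than C6-N4 at the transition state, and the structure has a synchronicity of 0.64 at the transition state. The other two labelled bonds are read the same way, with an O9-N4 bond order of 1.29 at the transition state and an N4-N2 bond order of 1.68. Where does the saddle point then stand on the way from ether to product? Here on average the two forming and breaking bonds stand at 55% of their change in bond order at the transition state. On that question, the blind forecast that the transition state would be central holds: this is a central transition state.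

What remains is the height of the climb, and for that the convention must be fixed: barriers are counted from the minimum at the reactant end of the path; unless something else is named they are given in electronic energy, in the gas phase, at ωB97M-V/def2-TZVP//B3LYP-D3(BJ)/def2-SVP. The two ends of the path are separated by a 15.9 kcal/mol reaction energy in electronic energy between the minima at the two ends of the path at ωB97M-V/def2-TZVP//B3LYP-D3(BJ)/def2-SVP in the gas phase. At this level the step is uphill, so the guess that the product would be the more stable side does not hold. The shift of C6 has a barrier of 69.5 kcal/mol in electronic energy above the minimum at the reactant end of the path at ωB97M-V/def2-TZVP//B3LYP-D3(BJ)/def2-SVP in the gas phase. As to that height, the blind forecast of 38.0 kcal/mol for the barrier in electronic energy above the minimum at the reactant end of the path at ωB97M-V/def2-TZVP//B3LYP-D3(BJ)/def2-SVP in the gas phase lies 31.5 kcal/mol under the calculated value.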